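Both reactions start from the diene `[CH2:8]=[CH:6]/[CH:9]=[CH:1]/F`, whose fluorine sits on C1, a carbon that gains a new bond. The alkene partner is `[CH2:7]=[CH:2]C=O` in the formyl member and `[CH2:7]=[CH:2]C(=O)N(C)C` in the dimethylcarbamoyl member. The one change is the group on C2, and C2 is itself a reacting atom. Two bonds form, C8-C2 and C1-C7, and a six-membered ring closes. C6-C9 rises to a double bond. C8-C6 drops to a single bond, C9-C1 drops to a single bond and C2-C7 drops to a single bond.

From these structures one would expect the pace of the reaction to hang on how electron-poor the alkene is. The forecaster expected a formyl group to leave the alkene strongly polarized and receptive to the diene. It reasoned that the nitrogen lone pair of the dimethylcarbamoyl group would feed the carbonyl and leave the alkene less electron-poor. The forecaster concluded that the formyl member would have the lower barrier, and it guessed a size for the gap.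

What follows is electronic energy at ωB97M-V/def2-TZVP on geometries from B3LYP-D3(BJ)/def2-SVP in the gas phase wherever nothing else is named, with each barrier counted from the separated molecules. The blind forecast that the formyl member would have the lower barrier does not hold: the barrier in electronic energy above the separated molecules at ωB97M-V/def2-TZVP//B3LYP-D3(BJ)/def2-SVP in the gas phase for the formyl member, 17.7 kcal/mol, is higher than that for the dimethylcarbamoyl member, 15.7 kcal/mol. Now the size of the gap: the blind forecast of 4.0 kcal/mol for the gap by which the formyl member would lie below the other, both barriers taken in electronic energy above the separated molecules at ωB97M-V/def2-TZVP//B3LYP-D3(BJ)/def2-SVP in the gas phase, came out 6.0 kcal/mol too large. In the calculation, the barrier in electronic energy above the separated molecules at ωB97M-V/def2-TZVP//B3LYP-D3(BJ)/def2-SVP in the gas phase of the dimethylcarbamoyl member lies 2.0 kcal/mol below that of the formyl member. For comparison, the barrier in electronic energy above the separated molecules at B3LYP-D3(BJ)/def2-SVP in the gas phase for the formyl member, 10.6 kcal/mol, is higher than that for the dimethylcarbamoyl member, 9.2 kcal/mol.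

The group stands on C2. The bond to ask about next is C8-C2, the new bond at that atom. C8-C2 at the transition state of the dimethylcarbamoyl member, 2.42 Å, is shorter than that bond at the transition state of the formyl member, 2.51 Å. The other new bond, C1-C7, joins C1 to C7, the methylene end of the alkene. The bond orders are of Wiberg's kind, in the IAO basis, at B3LYP-D3(BJ)/def2-SVP. The two members are about the same in the C1-C7 distance and the mean share of their change in bond order that the two forming bonds have made, all at the transition state. Within the formyl member, C8-C2 at the transition state of the formyl member, 2.51 Å, is longer than C1-C7, 2.06 Å, and C1-C7 is further along than C8-C2 at the transition state of the formyl member. Within the dimethylcarbamoyl member, C1-C7 at the transition state of the dimethylcarbamoyl member, 2.08 Å, is shorter than C8-C2, 2.42 Å. On how evenly the two bonds change, the synchronicity at the transition state of the formyl member, 0.73, is smaller than that at the transition state of the dimethylcarbamoyl member, 0.82. As for the place of the saddle point on the path, the transition state is early in both members.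

The step ends at `O=C[C@H]1CC=C[C@H](F)C1` for the formyl member and `CN(C)C(=O)[C@H]1CC=C[C@H](F)C1` for the dimethylcarbamoyl member. Between the two sides of the step, the reaction energy in electronic energy between the separate, relaxed molecules of the two sides at ωB97M-V/def2-TZVP//B3LYP-D3(BJ)/def2-SVP in the gas phase for the formyl member, -47.5 kcal/mol, is higher than that for the dimethylcarbamoyl member, -50.7 kcal/mol.

And how does the C8-C2 distance at the transition state go with the barrier?

In this pair the lower barrier in electronic energy above the separated molecules at ωB97M-V/def2-TZVP//B3LYP-D3(BJ)/def2-SVP in the gas phase goes with the shorter C8-C2 distance at the transition state.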